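Which carbon of `C#CC(F)(F)F` takes the sulfur of `CSO`, and what barrier does each of the two resulting paths come to?

Both paths start from the same two molecules, `FC(F)(F)[C:1]#[CH:8]` and `C[S:9][OH:3]`. In the alkyne, C1 carries the trifluoromethyl group, C8 carries a hydrogen, and the two carbons are joined by a triple bond. In the sulfur partner, S9 carries a methyl group and O3, and O3 carries H3. The two paths have this much in common: the O3-H3 bond breaks, H3 moves to one carbon of the triple bond, S9 bonds to the other carbon, and O3 stays attached to S9, all in the same step. Two bonds form and one breaks on each path, and the triple bond between C1 and C8 is drawn as a double bond in each product, as is the former single bond between S9 and O3.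

The paths part over which carbon meets which atom. The carbon with the trifluoromethyl group is the more substituted carbon of the pair, and each path is named for the carbon that takes sulfur. One path is drawn as `FC(F)(F)[C:1]#[CH:8].C[S:9][OH:3]>>C[S@@:9]([C:1](C(F)(F)F)=[CH2:8])=[O:3]`: C1-S9 forms, C8-H3 forms, and the product is `[CH2:8]=[C:1]([S@:9](C)=[O:3])C(F)(F)F`, where C1 bears sulfur and the trifluoromethyl group and C8 is a methylene end. The other path is drawn as `FC(F)(F)[C:1]#[CH:8].C[S:9][OH:3]>>C[S@@:9](/[CH:8]=[CH:1]/C(F)(F)F)=[O:3]`: C8-S9 forms, C1-H3 forms, and the product is `C[S@:9](=[O:3])/[CH:8]=[CH:1]/C(F)(F)F`, where C8 bears sulfur and a hydrogen, and C1 bears the trifluoromethyl group and the former H3.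

By bond order is meant the Wiberg bond order in the IAO basis, by charge the IAO charge, at B3LYP-D3(BJ)/def2-SVP. How far has each new bond come at the transition state of each path? What barrier does each path show? Which bond stands furthest along, and how do the two carbons compare in charge?

Take the path with sulfur going to C1. C1-S9 stands at 46% of its change in bond order at the transition state of the sulfur at more substituted carbon path, and C8-H3 stands at 27% of its change in bond order. The calculation shows C8 with a charge of -0.30 e, the carbon receiving H3, and C1 with a charge of -0.12 e, the carbon receiving S9.

Now take the path with sulfur going to C8. C8-S9 stands at 46% of its change in bond order at the transition state of the sulfur at less substituted carbon path, and C1-H3 stands at 25% of its change in bond order. The optimised structure has C1 with a charge of -0.24 e, again the carbon receiving H3, and C8 with a charge of -0.16 e, again the carbon receiving S9.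

The energies come next. Energies are given in electronic energy at ωB97M-V/def2-TZVP//B3LYP-D3(BJ)/def2-SVP in the gas phase, unless something else is named, and a barrier is counted from the separated molecules. Both barriers stand in one comparison: from the sulfur at more substituted carbon path to the sulfur at less substituted carbon path the barrier in electronic energy above the separated molecules at ωB97M-V/def2-TZVP//B3LYP-D3(BJ)/def2-SVP in the gas phase goes up by 1.1 kcal/mol, from 7.6 kcal/mol to 8.7 kcal/mol. On these numbers, the sulfur at more substituted carbon path is favoured over the sulfur at less substituted carbon path, of the paths computed.

What sets the two transition states apart? Some quantities can be put aside at once: the two paths are about the same in the share of its change in bond order that O3-H3 has made, the charge on S9, the charge on O3 and the charge on H3, all at the transition state. As for the place of the saddle points on their paths, the transition state is early in both paths.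

Which bond has come furthest on each path? C1-S9 is further along than C8-H3 at the transition state of the sulfur at more substituted carbon path, and at the transition state of the sulfur at more substituted carbon path, C1-S9 is further along than O3-H3. For the two bonds to H3 on this path, O3-H3 and C8-H3 are about equally far along at the transition state of the sulfur at more substituted carbon path. At the transition state of the sulfur at less substituted carbon path, C1-H3 is less advanced than C8-S9, and at the transition state of the sulfur at less substituted carbon path, O3-H3 is less advanced than C8-S9. For the two bonds to H3 on this path, at the transition state of the sulfur at less substituted carbon path, O3-H3 and C1-H3 are about equally far along.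

Turning to the two products, the reaction energy in electronic energy between the separate, relaxed molecules of the two sides at ωB97M-V/def2-TZVP//B3LYP-D3(BJ)/def2-SVP in the gas phase on the sulfur at less substituted carbon path, -37.9 kcal/mol, is lower than that on the sulfur at more substituted carbon path, -36.4 kcal/mol.

Looking again at the barriers, the barrier in electronic energy above the separated molecules at B3LYP-D3(BJ)/def2-SVP in the gas phase on the sulfur at more substituted carbon path, 1.8 kcal/mol, is lower than that on the sulfur at less substituted carbon path, 3.3 kcal/mol.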